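The step to follow is `C/[N+:1]([CH2-:6])=[CH:7]\c1ccccc1.C[C:2]#[C:4]Br>>C[N:1]1[CH2:6][C:4](Br)=[C:2](C)[C@@H:7]1c1ccccc1`. On the left stands `[CH2-:6]/[N+:1](C)=[CH:7]/c1ccccc1`, in which N1 carries a methyl group and a formal positive charge. N1 is singly bonded to C6, a methylene end with a formal negative charge, and doubly bonded to C7. C7 bears a phenyl group and one hydrogen. The second partner, `C[C:2]#[C:4]Br`, has a triple bond between C2 and C4; C2 bears a methyl group and C4 bears bromine. The step drawn here, read from left to right, is a 1,3-dipolar cycloaddition of an azomethine ylide to an alkyne. The drawn product `C[C:2]1=[C:4](Br)[CH2:6][N:1](C)[C@H:7]1c1ccccc1` joins C2 to C7 and C4 to C6. Two bonds form, C7-C2 and C6-C4. A ring of five atoms closes through N1, C6, C4, C2 and C7, and the methyl group on N1, the phenyl group on C7, the methyl group on C2 and the bromine on C4 all stay on their atoms. C7-N1 drops to a single bond in that ring, and C2-C4 is drawn there as a double bond. C7 carries one hydrogen on both sides of the arrow, and C6 carries two. The ring holds one double bond, and the formal charges of the left side are gone from the drawing.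

Energies and bond orders now enter. Unless something else is named, an energy here is an electronic energy at B3LYP-D3(BJ)/def2-SVP in the gas phase and a barrier is counted from the complex of the two partners, and bond orders are Wiberg bond orders in the IAO basis and charges are IAO charges. The atom pairs to watch are C7 with C2 and C6 with C4, the two that carry the new bonds. In the calculation, the point at 2% of the stretch of the path in which the bonds change has an electronic energy at B3LYP-D3(BJ)/def2-SVP in the gas phase of 3.1 kcal/mol above the complex of the two partners, with 2.90 Å for C7-C2 (bond order 0.05), 2.78 Å for C6-C4 (0.07).

Where does the transition state lie? The transition state comes at 19% of the stretch of the path in which the bonds change. How high does it stand? The calculation gives a 4.5 kcal/mol barrier at B3LYP-D3(BJ)/def2-SVP in the gas phase, in electronic energy, above the complex of the two partners, next to a 5.6 kcal/mol barrier at ωB97M-V/def2-TZVP//B3LYP-D3(BJ)/def2-SVP in the gas phase, in electronic energy, above the complex of the two partners. How much of the change in the two forming bonds has been made at that saddle point? The two forming bonds have made 15% of their change in bond order at the transition state, on average: by that measure (under 40% early, over 60% late) it is early; where it lies on the way, in per cent of the stretch, is another measure. Along the path the bonds change in one stage.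

Past the transition state, how long are C7-C2 and C6-C4, and what are their bond orders? On the computed path, the point at 76% of the stretch of the path in which the bonds change has an electronic energy at B3LYP-D3(BJ)/def2-SVP in the gas phase of 38.0 kcal/mol below the complex of the two partners, with 2.04 Å for C7-C2 (bond order 0.65), 1.57 Å for C6-C4 (0.95). At 76% of that stretch the path is not yet at its end: the energy there lies 43.0 kcal/mol above the minimum at the product end of the path. The step as a whole has a -81.0 kcal/mol reaction energy at B3LYP-D3(BJ)/def2-SVP in the gas phase, in electronic energy, between the minima at the two ends of the path.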